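`CO[CH2:1][C:2]1([N+:8](=[O:3])[O-:4])CCCCCC1`

As drawn, C1 carries a methoxy group and two hydrogens, one of them H1, and it is bonded to C2, which bears the nitro group through N8. The ring of the reactant has seven carbon atoms, and it stays intact in the product. The step in full is `CO[CH2:1][C:2]1([N+:8](=[O:3])[O-:4])CCCCCC1>>CO[CH:1]=[C:2]1CCCCCC1.[N:8](=[O:3])[OH:4]`. The step drawn here, read from left to right, is a five-centre loss of nitrous acid from a nitroalkane. In the drawing, two bonds break, H1-C1 and C2-N8, and one forms, H1-O4. C1-C2 rises to a double bond. Both oxygens stay on N8, and the hydrogen that reaches O4 comes from C1, the neighbour of the carbon that N8 departs from.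

How high does the saddle point of this step lie above the reactant? And is that height one number, or does it depend on the kind of energy, the level and the medium? The level is ωB97M-V/def2-TZVP//B3LYP-D3(BJ)/def2-SVP in the gas phase, the energies are given in electronic energy and a barrier is counted from the reactant at its lowest located minimum, unless something else is named. For the bare electronic energy, the calculation finds a 46.9 kcal/mol barrier above the reactant at its lowest located minimum, in electronic energy at ωB97M-V/def2-TZVP//B3LYP-D3(BJ)/def2-SVP in the gas phase.

The first term beyond that is the zero-point energy, and with it the step has a 41.7 kcal/mol barrier above the reactant at its lowest located minimum, in electronic energy with zero-point energy at ωB97M-V/def2-TZVP//B3LYP-D3(BJ)/def2-SVP in the gas phase. The enthalpy of activation is the difference in enthalpy between the saddle point and the reactant. Enthalpy comes next, with a 42.0 kcal/mol barrier above the reactant at its lowest located minimum, in enthalpy at ωB97M-V/def2-TZVP//B3LYP-D3(BJ)/def2-SVP in the gas phase. Free energy brings a 41.5 kcal/mol barrier above the reactant at its lowest located minimum, in free energy (harmonic, 1 atm) at ωB97M-V/def2-TZVP//B3LYP-D3(BJ)/def2-SVP in the gas phase. A separate treatment of the low modes brings a 41.3 kcal/mol barrier above the reactant at its lowest located minimum, in free energy (low modes after Grimme, 1 atm) at ωB97M-V/def2-TZVP//B3LYP-D3(BJ)/def2-SVP in the gas phase. The choice of standard state remains, and the two treatments then give a 41.5 kcal/mol barrier above the reactant at its lowest located minimum, in free energy (harmonic, 1 M) at ωB97M-V/def2-TZVP//B3LYP-D3(BJ)/def2-SVP in the gas phase and a 41.3 kcal/mol barrier above the reactant at its lowest located minimum, in free energy (low modes after Grimme, 1 M) at ωB97M-V/def2-TZVP//B3LYP-D3(BJ)/def2-SVP in the gas phase.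

What happens to the electronic barrier when the method changes and the structures stay? In the calculation, one set of structures, the saddle point and the minima on both sides as optimised at B3LYP-D3(BJ)/def2-SVP, gives a barrier in electronic energy above the reactant at its lowest located minimum in the gas phase of 42.7 kcal/mol at B3LYP-D3(BJ)/def2-SVP, 44.0 kcal/mol at B3LYP-D3(BJ)/6-31G(d), 46.2 kcal/mol at ωB97X-D/6-311+G(d,p) and 46.9 kcal/mol at ωB97M-V/def2-TZVP. With B3LYP-D3(BJ)/def2-SVP as the reference, B3LYP-D3(BJ)/6-31G(d)//B3LYP-D3(BJ)/def2-SVP gives a barrier, counted from the reactant at its lowest located minimum, that is 1.3 kcal/mol higher, in electronic energy in the gas phase. With B3LYP-D3(BJ)/def2-SVP as the reference, ωB97X-D/6-311+G(d,p)//B3LYP-D3(BJ)/def2-SVP gives a barrier, counted from the reactant at its lowest located minimum, that is 3.5 kcal/mol higher, in electronic energy in the gas phase.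

What does a continuum medium do to the barrier? At B3LYP-D3(BJ)/def2-SVP, in electronic energy, a conductor-like polarizable continuum model of acetonitrile in place of the gas phase moves the barrier, counted from the reactant at its lowest located minimum, by 0.6 kcal/mol: the two values count as about the same. At B3LYP-D3(BJ)/def2-SVP, in electronic energy, the SMD (solvation model based on density) continuum model of acetonitrile in place of the gas phase moves the barrier, counted from the reactant at its lowest located minimum, by 0.3 kcal/mol: the two values count as about the same. At B3LYP-D3(BJ)/def2-SVP, in electronic energy, a conductor-like polarizable continuum model of toluene in place of the gas phase moves the barrier, counted from the reactant at its lowest located minimum, by 0.3 kcal/mol: the two values count as about the same. At B3LYP-D3(BJ)/def2-SVP, in electronic energy, the SMD (solvation model based on density) continuum model of toluene in place of the gas phase moves the barrier, counted from the reactant at its lowest located minimum, by 0.2 kcal/mol: the two values count as about the same.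

What energy separates the two ends of the path? The step has a 12.8 kcal/mol reaction energy between the minima at the two ends of the path, in electronic energy at B3LYP-D3(BJ)/def2-SVP in the gas phase. The step has an 11.5 kcal/mol reaction energy between the minima at the two ends of the path, in electronic energy at ωB97M-V/def2-TZVP//B3LYP-D3(BJ)/def2-SVP in the gas phase.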